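I start with the ring of six reacting atoms in `F[B-:4](F)([CH2:7][CH:5]=[CH2:6])[N+:3](C1CCCC1)=[CH2:2]>>F[B:4](F)[N:3](C1CCCC1)[CH2:2][CH2:6][CH:5]=[CH2:7]`: C2, N3, B4, C7, C5 and C6. C7 is the carbon on boron, and C5 and C6 are the double bond beyond it. C2 is the methylene end of the double bond to N3. C6-C2 forms. C7-B4 breaks. N3-C2 drops to a single bond. C6-C5 drops to a single bond, and C5-C7 rises to a double bond. N3 carries a formal positive charge in the reactant and B4 a formal negative charge. In the product both charges are gone.

That drawing is the cyclopentyl member, `[CH2:6]=[CH:5][CH2:7][B-:4](F)(F)[N+:3](=[CH2:2])C1CCCC1`. The other member is `[CH2:6]=[CH:5][CH2:7][B-:4](F)(F)[N+:3](=[CH2:2])CC(=O)OC`, with a (methoxycarbonyl)methyl group in place of the cyclopentyl group. One group differs and nothing else. It stands on N3, outside the ring. N3 is a ring atom, and it sits between C2, which gains a bond, and B4, which loses one. The group itself gains and loses nothing.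

Two questions are open. How high is the barrier for each member? And what differs at the saddle points, at C7-B4 and at C6-C2?

I begin with the energies. Throughout, the level is ωB97M-V/def2-TZVP//B3LYP-D3(BJ)/def2-SVP in the gas phase, the energies are given in electronic energy and a barrier is counted from the reactant at its lowest located minimum, unless something else is named. The members are compared by their boat transition states, and the chair ones are left out. In the calculation, from the (methoxycarbonyl)methyl member to the cyclopentyl member the barrier in electronic energy above the reactant at its lowest located minimum at ωB97M-V/def2-TZVP//B3LYP-D3(BJ)/def2-SVP in the gas phase goes up by 4.7 kcal/mol, from 13.7 kcal/mol to 18.4 kcal/mol.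

Now I look at each saddle point in turn. For the bonds and atoms, the bond orders are of Wiberg's kind, in the IAO basis and the charges are IAO charges, at B3LYP-D3(BJ)/def2-SVP. B4 stands next to N3. I take C7-B4 now. C7-B4 at the transition state of the (methoxycarbonyl)methyl member, 1.88 Å, is shorter than that bond at the transition state of the cyclopentyl member, 1.92 Å. I turn to the new bond and to the charges on the reacting atoms. What do C6-C2 and those charges show? The two members are about the same in the C6-C2 distance, the charge on C6, the charge on C7, the charge on B4 and the charge on C2, all at the transition state.

How evenly do the two bonds change in the cyclopentyl member? C6-C2 and C7-B4 are about equally far along at the transition state of the cyclopentyl member. Where on the path does each saddle point stand? The transition state of the cyclopentyl member is central, and the transition state of the (methoxycarbonyl)methyl member is early.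

Where does the step end for each member? The reaction energy in electronic energy between the reactant and the product, each at its lowest located minimum at ωB97M-V/def2-TZVP//B3LYP-D3(BJ)/def2-SVP in the gas phase for the (methoxycarbonyl)methyl member, -27.6 kcal/mol, is lower than that for the cyclopentyl member, -23.3 kcal/mol.

I close on the barriers again: the barrier in electronic energy above the reactant at its lowest located minimum at B3LYP-D3(BJ)/def2-SVP in the gas phase for the (methoxycarbonyl)methyl member, 10.6 kcal/mol, is lower than that for the cyclopentyl member, 13.8 kcal/mol.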